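Look at what sits on the two reacting molecules before anything else. In the diazo compound `COC(=O)[C:3](S(C)(=O)=O)=[N+:9]=[N-:1]` the carbon C3 carries a methyl ester group and a methanesulfonyl group, with N9 and then N1 running out from it. In `FC(F)[C:7]#[CH:2]` the triple bond has two different ends: C7 bears the difluoromethyl group and C2 bears a hydrogen. C3 and N1 have to close onto those two alkyne carbons, and a five-membered ring results, with C3 as a ring carbon that keeps both of its groups.

That leaves two ways to pair the ends. On the substituted carbon at nitrogen path, C3-C2 and N1-C7 form, giving `COC(=O)[C@@:3]1(S(C)(=O)=O)[CH:2]=[C:7](C(F)F)[N:1]=[N:9]1`. On the substituted carbon at carbon path, C3-C7 and N1-C2 form, giving `COC(=O)[C@@:3]1(S(C)(=O)=O)[N:9]=[N:1][CH:2]=[C:7]1C(F)F`. The carbon C7 with its difluoromethyl group sits beside N1 in one ring and beside C3 in the other.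

The forecaster reasoned that C3 would act as the nucleophilic end of the dipole and N1 as the electrophilic end. It reasoned that the difluoromethyl group would make the alkyne electron-poor and concentrate its empty orbital on C2. C3-C2 should then be the well-matched pairing. The forecaster thought that C3-C7 would push the difluoromethyl group against the ester and sulfonyl groups on C3. It expected that the two groups on C3 would narrow the difference between the paths, but it thought that both arguments pointed the same way. The forecaster expected that the substituted carbon at nitrogen path would have the lower barrier, and it guessed at the size of the gap as well.

The level is ωB97M-V/def2-TZVP//B3LYP-D3(BJ)/def2-SVP in the gas phase and the energies are given in electronic energy, unless something else is named; a barrier is counted from the separated molecules. The blind forecast that the substituted carbon at nitrogen path would have the lower barrier does not hold: the barrier in electronic energy above the separated molecules at ωB97M-V/def2-TZVP//B3LYP-D3(BJ)/def2-SVP in the gas phase on the substituted carbon at carbon path, 17.6 kcal/mol, is lower than that on the substituted carbon at nitrogen path, 19.1 kcal/mol. On the size of the difference, the blind forecast of 2.5 kcal/mol for the gap by which the substituted carbon at nitrogen path would lie below the other, both barriers taken in electronic energy above the separated molecules at ωB97M-V/def2-TZVP//B3LYP-D3(BJ)/def2-SVP in the gas phase, came out 4.0 kcal/mol too large.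

Now to the structures behind those barriers. Both transition states have the ester carbonyl group s-trans to the reacting C3-N9 double bond, and on the substituted carbon at carbon path the reacting atoms form a ring of five atoms. The optimised structure on the substituted carbon at nitrogen path has 2.19 Å for C3-C2 and 2.26 Å for N1-C7 at the transition state of the substituted carbon at nitrogen path. The substituted carbon at carbon path shows 2.27 Å for C3-C7 and 2.15 Å for N1-C2 at the transition state of the substituted carbon at carbon path. By bond order is meant the Wiberg bond order in the IAO basis, by charge the IAO charge, at B3LYP-D3(BJ)/def2-SVP. The transition state is early in both paths. At the transition state of the substituted carbon at carbon path, N1-C2 and C3-C7 are about equally far along.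

Set side by side, the barrier in electronic energy above the separated molecules at ωB97M-V/def2-TZVP//B3LYP-D3(BJ)/def2-SVP in the gas phase of the substituted carbon at carbon path lies 1.5 kcal/mol below that of the substituted carbon at nitrogen path. The substituted carbon at carbon path is favoured over the substituted carbon at nitrogen path, of the paths computed.

What can be said of the two transition states beyond their bond lengths? The charges are the next place to look. The substituted carbon at nitrogen path shows a charge of -0.25 e on C3 at the transition state of the substituted carbon at nitrogen path, a charge of -0.19 e on C2 and a charge of -0.09 e on C7. The substituted carbon at carbon path shows a charge of -0.27 e on C3 at the transition state of the substituted carbon at carbon path, a charge of -0.18 e on C2 and a charge of -0.08 e on C7. At the nitrogen end, the charge on N1 at the transition state of the substituted carbon at nitrogen path, -0.02 e, and that at the transition state of the substituted carbon at carbon path, -0.01 e, are about the same.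

With the ring closed, the question moves from the barriers to the products. Of the two rings, the reaction energy in electronic energy between the separate, relaxed molecules of the two sides at ωB97M-V/def2-TZVP//B3LYP-D3(BJ)/def2-SVP in the gas phase on the substituted carbon at nitrogen path, -50.3 kcal/mol, and that on the substituted carbon at carbon path, -50.5 kcal/mol, are about the same. Finally, the barrier in electronic energy above the separated molecules at B3LYP-D3(BJ)/def2-SVP in the gas phase on the substituted carbon at nitrogen path, 13.6 kcal/mol, is higher than that on the substituted carbon at carbon path, 9.7 kcal/mol.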